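`C/[CH:9]=[N+:5](/C)[O-:6].O=[N+]([O-])/[CH:8]=[CH:3]/C(F)(F)F`

The ring of atoms in which the bonds change has five members: C9, N5 and O6 belong to the nitrone, C8 and C3 to the alkene. The reaction as drawn is `C/[CH:9]=[N+:5](/C)[O-:6].O=[N+]([O-])/[CH:8]=[CH:3]/C(F)(F)F>>C[C@H:9]1[N:5](C)[O:6][C@H:3](C(F)(F)F)[C@H:8]1[N+](=O)[O-]`. The step drawn here, read from left to right, is a 1,3-dipolar cycloaddition of a nitrone to an alkene.

In `C/[CH:9]=[N+:5](/C)[O-:6]`, C9 carries a methyl group and a hydrogen and stands double-bonded to N5. N5 bears a formal positive charge, a methyl group of its own and O6, and O6 bears a formal negative charge. In `O=[N+]([O-])/[CH:8]=[CH:3]/C(F)(F)F`, C8 carries the nitro group, C3 carries the trifluoromethyl group, and a double bond joins these two carbons, each of which also holds one hydrogen.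

The drawing shows which bonds must change. Two bonds form, C9-C8 and O6-C3. C9-N5 drops to a single bond, and C8-C3 drops to a single bond. In `C[C@H:9]1[N:5](C)[O:6][C@H:3](C(F)(F)F)[C@H:8]1[N+](=O)[O-]` the ring runs from C9 to N5, on to O6, C3 and C8, and back to C9. The formal charges on N5 and O6 are gone there, while each substituent stays on its atom, and C9, C8 and C3 are all drawn as stereocentres. The transition state has the exo shape, taken with the nitro group as the reference group.

Two pairs of atoms carry the story along the path: C9 with C8, and O6 with C3. Unless the sentence names something else, read every energy as electronic energy at B3LYP-D3(BJ)/def2-SVP in the gas phase and every barrier as measured from the complex of the two partners. By bond order is meant the Wiberg bond order in the IAO basis, by charge the IAO charge. What separates these two pairs on the climb, and what energy goes with that point?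

25% into the stretch of the path in which the bonds change, the electronic energy at B3LYP-D3(BJ)/def2-SVP in the gas phase stands at 5.6 kcal/mol above the complex of the two partners; C9-C8 is 2.71 Å long (bond order 0.10), O6-C3 is 2.16 Å long (0.22).

Where in that stretch does the transition state lie?

The transition state is reached at 54% of the stretch of the path in which the bonds change. Judged by how far the bond changes have come, the transition state is early.

How high does the path stand there? The calculation puts the climb at a barrier of 10.4 kcal/mol at B3LYP-D3(BJ)/def2-SVP in the gas phase, in electronic energy, above the complex of the two partners. Beside it stands a barrier of 11.7 kcal/mol at ωB97M-V/def2-TZVP//B3LYP-D3(BJ)/def2-SVP in the gas phase, in electronic energy, above the complex of the two partners. The path has a single stage.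

What separates C9 from C8, and O6 from C3, at the close of the stretch? 100% into the stretch of the path in which the bonds change, the electronic energy at B3LYP-D3(BJ)/def2-SVP in the gas phase stands at 14.3 kcal/mol below the complex of the two partners; C9-C8 is 1.68 Å long (bond order 0.88), O6-C3 is 1.46 Å long (0.92). The point at 100% of that stretch is not the path's end: its energy stands 6.3 kcal/mol above the minimum at the product end of the path. The step as drawn carries a -20.6 kcal/mol reaction energy at B3LYP-D3(BJ)/def2-SVP in the gas phase, in electronic energy, between the minima at the two ends of the path.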